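`CC(C)[C:9]1=[CH:7][C:3](=O)[C@H:6]1C>>CC(C)/[C:9]([CH:7]=[C:3]=O)=[CH:6]\C`

`CO[C:9]1=[CH:7][C:3](=O)[C@H:6]1C>>CO/[C:9]([CH:7]=[C:3]=O)=[CH:6]\C`

The two reactions drawn here belong to one class: read from left to right, each is an electrocyclic ring opening of a cyclobutenone to a vinylketene.

The same four-membered ring stands in the isopropyl member and the methoxy member, built from a ketone carbonyl, a carbon-carbon double bond and a ring carbon that bears a methyl group and a hydrogen. C3 is the carbonyl carbon, C7 carries a hydrogen and is doubly bonded to C9, and C6, the methyl-bearing carbon, is singly bonded to C3 and C9. In both reactions C3-C6 breaks and no bond forms. C3-C7 rises to a double bond, C9-C6 rises to a double bond, and C7-C9 drops to a single bond. The one group that is changed stands on C9: an isopropyl group in the isopropyl member, a methoxy group in the methoxy member. C9 is no end of the bond that breaks; it stands next to C6, which is. Each product is an open-chain vinylketene: the ketene unit runs from C7 through C3 to the oxygen, and C9 joins it to the methyl-bearing C6.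

Every barrier below is an electronic energy at B3LYP-D3(BJ)/def2-SVP; a barrier means, for both members, the height above the reactant at its lowest located minimum; a gap is called only where it is larger than 1.0 kcal/mol; the energies in both media rest on the geometries optimised in the gas phase. In the gas phase the calculation gives 25.6 kcal/mol for the isopropyl member and 23.8 kcal/mol for the methoxy member: the two lie 1.8 kcal/mol apart, and the methoxy member has the lower barrier. In a conductor-like polarizable continuum model of acetonitrile the barrier is 27.2 kcal/mol for the isopropyl member and 26.0 kcal/mol for the methoxy member: the methoxy member has the lower one, by 1.2 kcal/mol. Going from the gas phase to the conductor-like model of acetonitrile, the barrier of the isopropyl member moves by +1.6 kcal/mol, that of the methoxy member by +2.2 kcal/mol; taken as the methoxy member's barrier less the isopropyl member's, the gap is -1.8 kcal/mol in the gas phase and -1.2 kcal/mol in the conductor-like model of acetonitrile, a move of 0.6 kcal/mol. Across 350 counted pairs of 307 reactions in this class, 1.4 kcal/mol is the median size of a barrier's move and 0.4 kcal/mol that of a gap's; eight of ten gaps move by 0.7 kcal/mol or less; counted over the 237 pairs whose gap is called in the gas phase: the same order in the conductor-like model of acetonitrile in 213, the other order in none, too close to call in 24; this pair is one of those counted. Where a further pair of the class comes in, carry the gap over from the gas phase to the conductor-like model of acetonitrile unchanged and allow 0.7 kcal/mol, which covers eight cases of ten; against a gap's 0.4 kcal/mol, a barrier's own median move is 1.4 kcal/mol: twice as much or more; these numbers are on the change of medium alone, not on how true the continuum model is. For this pair the gap's move is 0.6 kcal/mol: within the 0.7 kcal/mol of eight in ten; the methoxy member has the lower barrier in the gas phase and in the conductor-like model of acetonitrile alike: the order holds.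

How often such an estimate holds was counted on some computed cases of the class; for further cases it may hold less often.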